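`CO[C:9](=[O:7])[CH-:8][N+:5]#[C:6]c1ccc(F)cc1>>CO[c:9]1[o:7][c:6](-c2ccc(F)cc2)[n:5][cH:8]1`

`CO[C:9](=[O:7])[CH-:8][N+:5]#[C:6]c1ccc(C#N)cc1>>CO[c:9]1[o:7][c:6](-c2ccc(C#N)cc2)[n:5][cH:8]1`

Each of the two reactions drawn here, read from left to right, is a ring closure of a C-acyl nitrile ylide to an oxazole.

One change separates the two drawings: the aryl group on C6 carries fluorine in the 4-fluorophenyl member and a cyano group in the 4-cyanophenyl member. In each, that substituent stands on the ring carbon opposite the one bonded to C6. Every other atom is drawn alike in both.

Each reactant is a methyl ester with an unusual chain on its alpha carbon. C9 carries the methoxy group and a double bond to O7, and it is bonded to C8. C8 bears one hydrogen and the formal negative charge. C8 is also bonded to N5, which bears the formal positive charge, and N5 is triple-bonded to C6.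

The same thing happens in both reactions. C6-O7 forms, and a five-membered ring closes through O7, C6, N5, C8 and C9. That is the one new bond, and no bond breaks as drawn. Inside the ring, C9-O7 drops to a single bond, C8-C9 rises to a double bond and C6-N5 drops to a double bond. The two formal charges are gone.

The changed aryl group therefore sits directly on C6, an atom that gains a bond, and no bond inside that group changes. The products are neutral oxazoles, with methoxy on C9, hydrogen on C8, and the 4-fluorophenyl or 4-cyanophenyl group on C6.

The numbers compared are electronic energies in the gas phase; both members' barriers are counted from the reactant at its lowest located minimum; no lower barrier is named where the two lie within 1.0 kcal/mol; the geometries come from B3LYP-D3(BJ)/def2-SVP for both levels.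

At B3LYP-D3(BJ)/def2-SVP the barrier is 7.1 kcal/mol for the 4-fluorophenyl member and 5.7 kcal/mol for the 4-cyanophenyl member; the 4-cyanophenyl member's is the lower by 1.4 kcal/mol.

The 4-fluorophenyl member's barrier stands at 7.2 kcal/mol and the 4-cyanophenyl member's at 5.5 kcal/mol at ωB97M-V/def2-TZVP: the two lie 1.7 kcal/mol apart, and the 4-cyanophenyl member has the lower barrier.

The 4-fluorophenyl member's barrier moves by +0.1 kcal/mol from B3LYP-D3(BJ)/def2-SVP to ωB97M-V/def2-TZVP, the 4-cyanophenyl member's by -0.2 kcal/mol; the gap between the two, counted as the 4-cyanophenyl member's barrier less the 4-fluorophenyl member's, changes from -1.4 kcal/mol to -1.7 kcal/mol, by 0.3 kcal/mol.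

With 38 pairs of 39 reactions of this class counted, the same change of level moves a barrier by 0.8 kcal/mol in the median and a pair's gap by 0.7 kcal/mol, sizes without sign; eight of ten gaps move by 1.1 kcal/mol or less; the order that is called at B3LYP-D3(BJ)/def2-SVP, in 22 pairs, stands at ωB97M-V/def2-TZVP in 11, is turned round in none and is too close to call in 11; the count takes in this pair too.

With a further pair of the class in view, the gap at B3LYP-D3(BJ)/def2-SVP stands for the gap at ωB97M-V/def2-TZVP, give or take 1.1 kcal/mol in eight cases of ten; a barrier by itself moves by 0.8 kcal/mol in the median, more than a gap (0.7 kcal/mol) but less than twice as far; these numbers are on the change of level alone, not on how true either level is.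

This pair's gap moves by 0.3 kcal/mol, within the allowance of 1.1 kcal/mol; the order of the two holds, with the 4-cyanophenyl member the lower at B3LYP-D3(BJ)/def2-SVP as at ωB97M-V/def2-TZVP.

How often such an estimate holds was counted on some computed cases of the class; for further cases it may hold less often.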